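The forecaster thought at once of a cyclic hydrogen shift that splits the molecule in two. I want to retrace that thought, then check it item by item.

I read the structures myself. The reactant is `[H]/N=C/[C:2](=[CH2:3])[CH2:8][C:6](C)(N)[OH:9]`. O9 carries H9. O9 sits on C6, and C6 also carries a methyl group and an amino group. C6 is bonded to C8, C8 to C2, and C2 is doubly bonded to C3. C2 also carries the imine arm. The products are `C[C:6](N)=[O:9]` and `[H]/N=C/[C:2]([CH3:3])=[CH2:8]`. Comparing the pictures, C3-H9 forms. O9-H9 breaks. C6-C8 breaks. C6-O9 rises to a double bond. C8-C2 rises to a double bond. C2-C3 drops to a single bond. The reacting atoms form a ring of six atoms at the saddle point.

Now the forecaster's reasoning on the barrier. It reasoned from a plain parent alcohol of this type as its reference. It expected two features of this reactant to pull the barrier below that reference. The forecaster argued that the amino group on C6 makes the released fragment an amide with a stabilised carbonyl group. It thought that the nitrogen lone pair would push into the breaking bond and would support positive character at C6. The forecaster reasoned that the imine arm on C2 would stabilise negative charge at C8. It thought the same arm might leave C3 slightly less ready to accept the hydrogen.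

Then the geometry. The forecaster expected the hydrogen to be shared between O9 and C3. It guessed a stretched bond to oxygen and a contact to carbon that would still be fairly long. The forecaster judged that both distances would be typical of a shared hydrogen and that the carbon-carbon cleavage would be in progress too. On balance it guessed a central transition state.

That is the forecast. I turn to the calculation.

Bond orders (Wiberg, IAO basis) and IAO charges are ours, at B3LYP-D3(BJ)/def2-SVP on the geometries of the RGD1 data set. The saddle point and the energies are that set's own: electronic energies at B3LYP-D3/TZVP in the gas phase, each side as the set optimised it, each molecule on its own. The set assigned the saddle point to this reaction with a trained classifier, and it reports no path followed from it at a DFT level.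

I take the hydrogen before anything else. The optimised saddle point has C3-H9 measuring 1.41 Å at the transition state. On that distance, the forecast of 1.42 Å for C3-H9 was 0.01 Å too long, which counts as a hit. The other side of the hydrogen comes next, and there I find O9-H9 measuring 1.22 Å. The forecast of 1.22 Å for O9-H9 was exactly right, which counts as a hit. The carbon-carbon bond completes the geometry, with C6-C8 measuring 2.08 Å.

How far has each bond come? In bond-order terms, C3-H9 stands at 40% of its change in bond order, and O9-H9 stands at 46% of its change in bond order. For the cleaving carbon-carbon bond, C6-C8 stands at 54% of its change in bond order. Over the set, on average the three forming and breaking bonds stand at 47% of their change in bond order. The six changes give a synchronicity of 0.92 at the transition state. As for where the saddle point lies: the blind forecast that the transition state would be central holds: the transition state is central.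

Now the energies. The step as a whole has a reaction energy that comes to -5.6 kcal/mol. For the back reaction the calculation finds a reverse barrier of 45.2 kcal/mol above the separate products. The forward direction shows a 39.7 kcal/mol barrier above the reactant. Against that height, the blind forecast of 29.0 kcal/mol for the barrier was 10.7 kcal/mol too low.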